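`C[C:9](=[O:5])[C:2](C1CCCC1)=[C:6]=[O:8].C[C:3]#[CH:7]>>C[c:9]1[o:5][cH:7][c:3](C)[c:6](=[O:8])[c:2]1C1CCCC1`

`COC(OC)[C:2](=[C:6]=[O:8])[C:9](C)=[O:5].C[C:3]#[CH:7]>>COC(OC)[c:2]1[c:6](=[O:8])[c:3](C)[cH:7][o:5][c:9]1C`

Each of the two reactions drawn here, read from left to right, is a [4+2] cycloaddition of an alpha-oxoketene with an alkyne to a 4H-pyran-4-one.

Both members share the same alkyne, propyne, whose C7 carries a hydrogen and whose C3 carries a methyl group. Both also share the reacting frame of the other partner: a ketene unit, in which C2 is double-bonded to C6 and C6 to O8, and an acetyl group on C2, whose C9 bears a methyl group and a double bond to O5. The four atoms O5, C9, C2 and C6 form the chain that meets the two alkyne carbons. Two bonds form, O5-C7 and C6-C3, and none breaks. In the same step C9-C2 rises to a double bond, O5-C9 drops to a single bond, C2-C6 drops to a single bond, and C7-C3 drops from a triple to a double bond. The one group that differs stands on C2: the cyclopentyl member carries there a saturated five-membered carbon ring, joined through one ring carbon, and the dimethoxymethyl member a carbon bearing one hydrogen and two methoxy groups. C2 is an end of neither new bond; it is bonded directly to C6, an end of C6-C3. Each product is a six-membered ring of O5, C7, C3, C6, C2 and C9, with O8 as the carbonyl oxygen on C6, methyl groups on C3 and C9, and the varied group on C2.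

Both members' barriers are counted from the separated molecules; one set of geometries, from B3LYP-D3(BJ)/def2-SVP, serves both levels; two barriers that lie 1.0 kcal/mol or less apart count as too close to call; electronic energy and the gas phase apply to every barrier here. At B3LYP/def2-SVP the calculation gives 26.4 kcal/mol for the cyclopentyl member and 24.6 kcal/mol for the dimethoxymethyl member; between the two lies a gap of 1.8 kcal/mol, the dimethoxymethyl member being the lower. The cyclopentyl member's barrier stands at 20.1 kcal/mol and the dimethoxymethyl member's at 17.9 kcal/mol at B3LYP-D3(BJ)/def2-SVP: the dimethoxymethyl member has the lower barrier, by 2.2 kcal/mol. Set against B3LYP/def2-SVP, B3LYP-D3(BJ)/def2-SVP moves the cyclopentyl member's barrier by -6.3 kcal/mol and the dimethoxymethyl member's by -6.7 kcal/mol; taken as the dimethoxymethyl member's barrier less the cyclopentyl member's, the gap is -1.8 kcal/mol at B3LYP/def2-SVP and -2.2 kcal/mol at B3LYP-D3(BJ)/def2-SVP, a move of 0.4 kcal/mol. For the 299 pairs counted in this class, which 216 reactions make up, the same change of level moves a barrier by 5.7 kcal/mol in the median and a pair's gap by 0.3 kcal/mol, sizes without sign; eight of ten gaps move by 0.6 kcal/mol or less; the order that is called at B3LYP/def2-SVP, in 177 pairs, stands at B3LYP-D3(BJ)/def2-SVP in 172, is turned round in none and is too close to call in 5; this pair is among those counted. For a further pair of this class, the estimate of the gap at B3LYP-D3(BJ)/def2-SVP is the gap at B3LYP/def2-SVP, to within 0.6 kcal/mol in eight cases of ten; against a gap's 0.3 kcal/mol, a barrier's own median move is 5.7 kcal/mol: twice as much or more; none of these numbers says how accurate either level is. Worked on this pair: a move of 0.4 kcal/mol, within the allowance of 0.6 kcal/mol; the order of the two holds, with the dimethoxymethyl member the lower at B3LYP/def2-SVP as at B3LYP-D3(BJ)/def2-SVP.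

How often such an estimate holds was counted on some computed cases of the class; for further cases it may hold less often.

The barriers are better taken from ωB97M-V/def2-TZVP, which on the same geometries gives 26.9 kcal/mol for the cyclopentyl member and 25.5 kcal/mol for the dimethoxymethyl member.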